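The bonds to be made in `CC(=O)[C:3]#[N+:7][O-:1].COC[C:9]#[C:6]C>>COC[c:9]1[o:1][n:7][c:3](C(C)=O)[c:6]1C` are C3-C6 and O1-C9, and no bond breaks outright. Three other bonds stay in place as connections and change their bond order: N7-O1, C3-N7 and C6-C9. On the left stands a nitrile oxide, `CC(=O)[C:3]#[N+:7][O-:1]`, a chain of three atoms: C3, N7 and O1. C3 is triple-bonded to N7 and carries the acetyl group, N7 bears a formal plus charge and O1 a formal minus charge. Its partner is the internal alkyne `C[C:6]#[C:9]COC`, with a triple bond between C6 and C9. C6 carries a methyl group and C9 carries the methoxymethyl group, and neither alkyne carbon bears a hydrogen.

Now look at the two ends of the chain. C3 meets C6 at one end and O1 meets C9 at the other, so the two molecules become one. At the transition state the reacting atoms form a ring of five atoms. The product `COC[c:9]1[o:1][n:7][c:3](C(C)=O)[c:6]1C` is an isoxazole, and its five-membered ring runs O1, N7, C3, C6, C9 and back to O1. The formal charges on N7 and O1 are gone from the drawing. The acetyl group stands on C3, beside N7. The methyl group stands on C6, between C3 and C9. The methoxymethyl group stands on C9, beside O1. None of these three groups takes part in the bond changes as drawn, and every atom of both molecules ends up in the product.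

For a chemist planning this coupling, one question remains: how high is the pass on the way from the two molecules to the product?

No structure was relaxed in a solvent: each number there rests on single points at the gas-phase geometries and is set against the gas phase; energies are electronic, at B3LYP-D3(BJ)/def2-SVP, the barrier counted from the complex of the two partners; 0.5 kcal/mol or less counts as about the same. The calculation gives this ring closure a barrier of 14.9 kcal/mol in the gas phase. Acetonitrile raises the barrier by 1.6 kcal/mol in the conductor-like model and raises it by 2.1 kcal/mol in SMD. Toluene raises the barrier by 0.9 kcal/mol in the conductor-like model and raises it by 1.4 kcal/mol in SMD. Acetonitrile leaves the barrier 0.7 kcal/mol above where toluene leaves it, both in the conductor-like model.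

The charges are IAO charges. The labelled atoms are C3, N7 and O1 of the nitrile oxide and C6 and C9 of the alkyne, where C3-C6 and O1-C9 form and N7-O1, C3-N7 and C6-C9 change their bond order. Signs aside, the labelled atoms bear 0.23 e less charge at the transition state than at the reactant end of the path. Take 100 steps computed alike whose labelled atoms bear over 0.10 e less charge, signs aside, at the transition state: acetonitrile in the conductor-like model lowers the barrier in 31 of them, leaves it about the same in 38 and raises it in 31; this step is among the 31 with the higher barrier; in SMD acetonitrile raises this step's barrier.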